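The forecaster saw two drawn molecules, the product, the list of bonds that change and the question asked. It saw no geometry and no energy. In the names used below, partner A is `[CH:6]#[N+:4][O-:3]`, which bears O3, N4 and C6, and partner B is `C[C:8]1=[CH:1]C1`, which bears C1 and C8.

What do the drawings alone say? Partner A is a chain of three heavy atoms, with a formal positive charge on N4 and a formal negative charge on O3. Partner B is a ring of three carbons with a double bond between C8 and C1, and C8 bears the methyl group. In the product C6-C8 forms and O3-C1 forms, so a new ring is fused onto the small one. The triple bond C6-N4 drops to a double bond, and C8-C1 drops to a single bond. At the saddle point the reacting atoms form a ring of five atoms.

How high would the barrier be? The forecaster reasoned that the double bond of the small ring is unusually reactive, because C1 and C8 find relief as they move toward tetrahedral geometry. It expected a climb from the complex of the two partners below that of an ordinary alkene.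

How long would the forming bonds be? The forecaster thought that in additions of this kind the carbon-carbon bond is the more developed one at the saddle point. It expected the carbon-oxygen contact to be the longer of the two.

Where on the path would the saddle point lie? The forecaster argued that two new single bonds and the relief of the small ring should release much energy. It concluded that the transition state should be early, with both partners only slightly distorted.

Now the optimised structure. The carbon-carbon contact comes out as a C6-C8 distance of 2.26 Å at the transition state, against a C6-C8 distance of 1.49 Å at the product end of the path. On this length, the blind forecast of 2.15 Å for C6-C8 at the transition state was 0.11 Å too short, which counts as a hit.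

The other contact is next. The saddle point shows an O3-C1 distance of 2.44 Å, and the finished ring has an O3-C1 distance of 1.41 Å at the product end of the path. The blind forecast of 2.35 Å for O3-C1 at the transition state was 0.09 Å too short, which counts as a hit.

How far have the bonds come? A convention is needed here: bond orders are Wiberg bond orders in the IAO basis and charges are IAO charges, at B3LYP-D3(BJ)/def2-SVP. By that count C6-C8 has made 24% of its change in bond order at the transition state, and O3-C1 has made 18% of its change in bond order. The old bonds keep a C6-N4 bond order of 2.18 and a C8-C1 bond order of 1.65. As to the position of the saddle point, the blind forecast that the transition state would be early holds: the saddle point is early.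

What does it cost to reach this shape? For the energies, unless something else is named, an energy here is an electronic energy at ωB97M-V/def2-TZVP on geometries from B3LYP-D3(BJ)/def2-SVP in the gas phase, and a barrier is counted from the complex of the two partners. Bending the chain takes 13.7 kcal/mol of electronic energy to distort partner A into its transition-state shape at B3LYP-D3(BJ)/def2-SVP in the gas phase. The ring needs 5.6 kcal/mol of electronic energy to distort partner B into its transition-state shape at B3LYP-D3(BJ)/def2-SVP in the gas phase. Against these stands an electronic interaction energy of -10.0 kcal/mol between the two distorted partners at the transition state at B3LYP-D3(BJ)/def2-SVP in the gas phase.

What lies at the far end of the path? The calculation finds a reaction energy in electronic energy between the minima at the two ends of the path at ωB97M-V/def2-TZVP//B3LYP-D3(BJ)/def2-SVP in the gas phase that comes to -69.8 kcal/mol.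

How high, then, is the climb? The computed answer is a barrier of 15.4 kcal/mol in electronic energy above the complex of the two partners at ωB97M-V/def2-TZVP//B3LYP-D3(BJ)/def2-SVP in the gas phase. Regarding that height, the blind forecast of 8.0 kcal/mol for the barrier in electronic energy above the complex of the two partners at ωB97M-V/def2-TZVP//B3LYP-D3(BJ)/def2-SVP in the gas phase was 7.4 kcal/mol too low.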